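Exam question: when this anion rearranges, which of its changing bonds moves first on the way to the saddle point, and how high does that saddle point stand?

The step as drawn is `C[Si](C)(C)C[CH2:7][C:2](=O)[N-:8][Cl:3]>>C[Si](C)(C)C[CH2:7][N:8]=[C:2]=O.[Cl-:3]`. As drawn, from left to right, this step is a Hofmann rearrangement of an N-haloamide anion to an isocyanate and a halide ion.

Start with the structures. The anion carries its formal negative charge on N8, which holds Cl3 and the carbonyl carbon C2. C2 is also bonded to the methylene carbon C7, and a second methylene links C7 to the trimethylsilyl group. On the product side C7 stands on N8, C2 is the central carbon of the isocyanate, and Cl3 is a free chloride ion. As drawn, C7-N8 forms while C7-C2 and N8-Cl3 break, and C2-N8 rises to a double bond.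

The drawing leaves the timing open. Does Cl3 depart in a stage of its own, or does C7 shift in the same event? Where does the negative charge go?

The path runs in one stage, through a saddle point with a single imaginary frequency of 429i cm-1. The anion has a C7-C2 distance of 1.54 Å at the reactant end of the path and an N8-Cl3 distance of 1.83 Å. The saddle point has lengths of 2.12 Å for C7-N8 and 1.72 Å for C7-C2 and 2.44 Å for N8-Cl3 at the transition state. The finished new bond has a C7-N8 distance of 1.45 Å at the product end of the path.

How far has each bond come? Charges are IAO charges and bond orders are Wiberg bond orders in the IAO basis. N8-Cl3 has covered 66% of the way to its product bond order at the transition state; C7-C2 has covered 36% of the way to its product bond order; C7-N8 has covered 23% of the way to its product bond order. Along the path N8-Cl3 changes before C7-N8. The three forming and breaking bonds have made 42% of their change in bond order on average at the transition state, and the saddle point is central.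

Now the charge. The anion has a charge of -0.54 e on N8 at the reactant end of the path and a charge of -0.16 e on Cl3. The saddle point has a charge of -0.35 e on N8 at the transition state and a charge of -0.73 e on Cl3.

How high is the climb? The level here is B3LYP-D3(BJ)/ma-def2-SVP (with p functions on hydrogen) in a conductor-like polarizable continuum model of water and the kind of energy electronic energy, save where another is named; a barrier is measured from the reactant at its lowest located minimum; the geometries were optimised in that medium too. Level after level on the same structures (the saddle point and the minima on both sides, from B3LYP-D3(BJ)/ma-def2-SVP (with p functions on hydrogen)), the barrier in electronic energy above the reactant at its lowest located minimum in a conductor-like polarizable continuum model of water reads 12.7 kcal/mol at B3LYP-D3(BJ)/ma-def2-SVP (with p functions on hydrogen), 20.4 kcal/mol at M06-2X/def2-TZVP, 17.8 kcal/mol at PBE0-D3(BJ)/def2-TZVP and 20.3 kcal/mol at ωB97M-V/def2-TZVP.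

Where does the step end? The path closes with a -44.4 kcal/mol reaction energy between the separate, relaxed molecules of the two sides, in electronic energy at B3LYP-D3(BJ)/ma-def2-SVP (with p functions on hydrogen) in a conductor-like polarizable continuum model of water. On the same geometries the more reliable ωB97M-V/def2-TZVP puts this step's reaction energy about 7 kcal/mol higher than B3LYP-D3(BJ)/ma-def2-SVP does, which would make it about -37 kcal/mol.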